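The question is which bonds change in the step below, how high its barrier stands, and what margin a further step of its class needs. The groups at the reacting atoms can be read from the drawing of the reaction, `[H]/N=[C:1](\[NH:7][C:4](=C)N)[NH:3]C>>[H]/N=[C:1](\[NH-:7])[N@H+:3](C)[C:4](=C)N`. The steps classed with this one are steps that start from one molecule, taken from two public data sets and computed anew; they share one pattern of bonds with it: a carbon-nitrogen bond forms and a carbon-nitrogen bond breaks. For the class it counts which bonds change and which of them share an atom, nothing else in the molecule; no member has more than 9 non-hydrogen atoms. In the reactant, C1 carries three nitrogens: N3, N7 and a third, unlabelled nitrogen that is joined to C1 by a double bond and bears one hydrogen. N3 bears a methyl group and one hydrogen. N7 bears one hydrogen and links C1 to C4. C4 bears an amino group and a methylene end joined to it by a double bond, and it has no hydrogen of its own. The reactant is an open chain with no formal charge, and N7 and C1 stand between C4 and N3. In this step the new bond N3-C4 forms and N7-C4 breaks. At the saddle point the reacting atoms N3, C1, N7 and C4 form a ring of four atoms. In the product, N3 bears C1, C4, the methyl group and one hydrogen, and it carries a formal positive charge; it is drawn as a stereocentre. N7, left with C1 and one hydrogen, carries a formal negative charge. In this class one molecule passes through the saddle point; its barriers here are measured from the minimum at the reactant end of the path, at B3LYP-D3(BJ)/def2-SVP, on that level's own geometries and harmonic frequencies, the gas ideal at 1 atm, 298.15 K. Zero-point energy, thermal enthalpy and entropy all change on the way up; the first two changes, and minus the temperature times the third, make the electronic barrier a free energy of activation. This step's barrier is 63.9 kcal/mol in electronic energy and 62.1 kcal/mol in free energy: a correction of -1.8 kcal/mol. Among 49 steps of this class the correction runs from -3.2 kcal/mol to -1.0 kcal/mol in four cases of five, with -1.8 kcal/mol as its median; the step told here lies inside that range. A margin of 1.4 kcal/mol around the electronic barrier less 1.8 kcal/mol took in at least four in five of these steps: keep it for a further step. Applied here the rule yields 62.1 kcal/mol, the calculation 62.1 kcal/mol; that leaves 0.0 kcal/mol, which is inside the margin.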